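In `C[C:3]#[N+:4][CH2-:9].CCC/[CH:8]=[CH:5]\C>>CCC[C@H:8]1[CH2:9][N:4]=[C:3](C)[C@H:5]1C` two bonds have to be made, C3-C5 and C9-C8, and no bond is drawn as breaking outright. C5-C8 drops to a single bond, and C3-N4 drops from a triple to a double bond. In the alkene, C5 carries the methyl group and C8 the propyl chain. In the other partner, C3 carries a methyl group and is joined to N4, which bears the positive formal charge, while C9 is a methylene end with the negative one. The drawn product has neither formal charge and holds a five-membered ring of four carbons and one nitrogen. The step drawn here, read from left to right, is a 1,3-dipolar cycloaddition of a nitrile ylide to an alkene.

How high is the saddle point between these two ends? Which kind of energy, counted from which zero, gives the figure quoted as the barrier? How far apart do the candidates lie? What follows is electronic energy at ωB97M-V/def2-TZVP on geometries from B3LYP-D3(BJ)/def2-SVP in the gas phase, with each barrier counted from the separated molecules, wherever nothing else is named. The calculation finds a barrier of 8.9 kcal/mol above the separated molecules, in electronic energy at ωB97M-V/def2-TZVP//B3LYP-D3(BJ)/def2-SVP in the gas phase.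

The kinds of energy can now be taken in turn. Zero-point energy comes next, and the step shows a barrier of 9.7 kcal/mol above the separated molecules, in electronic energy with zero-point energy at ωB97M-V/def2-TZVP//B3LYP-D3(BJ)/def2-SVP in the gas phase. In a parallel comparison, at B3LYP-D3(BJ)/def2-SVP in the gas phase, electronic energy with zero-point energy in place of electronic energy moves the barrier, counted from the separated molecules, by 0.8 kcal/mol: the two values count as about the same.

The enthalpy of activation is the difference in enthalpy between the saddle point and its reference state, which brings in the thermal terms and the pressure-volume term beside the electronic energy. For this step the figure is a barrier of 9.3 kcal/mol above the separated molecules, in enthalpy at ωB97M-V/def2-TZVP//B3LYP-D3(BJ)/def2-SVP in the gas phase. The parallel comparison runs the same way: at B3LYP-D3(BJ)/def2-SVP in the gas phase, enthalpy in place of electronic energy moves the barrier, counted from the separated molecules, by 0.4 kcal/mol: the two values count as about the same.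

The free energy is the next kind, and its harmonic form yields a barrier of 22.1 kcal/mol above the separated molecules, in free energy (harmonic, 1 atm) at ωB97M-V/def2-TZVP//B3LYP-D3(BJ)/def2-SVP in the gas phase. Set beside the bare electronic energy, at B3LYP-D3(BJ)/def2-SVP in the gas phase, free energy (harmonic, 1 atm) in place of electronic energy raises the barrier, counted from the separated molecules, by 13.2 kcal/mol. The treatment of the low modes is a further choice, and it leads to a barrier of 22.4 kcal/mol above the separated molecules, in free energy (low modes after Grimme, 1 atm) at ωB97M-V/def2-TZVP//B3LYP-D3(BJ)/def2-SVP in the gas phase.

The standard state remains. With the harmonic treatment, its change leads to a barrier of 20.2 kcal/mol above the separated molecules, in free energy (harmonic, 1 M) at ωB97M-V/def2-TZVP//B3LYP-D3(BJ)/def2-SVP in the gas phase. The low-mode treatment then gives a barrier of 20.5 kcal/mol above the separated molecules, in free energy (low modes after Grimme, 1 M) at ωB97M-V/def2-TZVP//B3LYP-D3(BJ)/def2-SVP in the gas phase.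

From where is the barrier counted? The two partners also form a complex, the minimum at the reactant end of the path, and this minimum is a starting point of its own. The step now shows a barrier of 12.7 kcal/mol above the complex of the two partners, in electronic energy at ωB97M-V/def2-TZVP//B3LYP-D3(BJ)/def2-SVP in the gas phase. The free-energy counterpart is a barrier of 15.5 kcal/mol above the complex of the two partners, in free energy (harmonic, 1 M) at ωB97M-V/def2-TZVP//B3LYP-D3(BJ)/def2-SVP in the gas phase. The two zeros can also be set side by side: counted from the complex of the two partners the barrier in electronic energy at B3LYP-D3(BJ)/def2-SVP in the gas phase is 5.3 kcal/mol higher than counted from the separated molecules. Keep basis-set superposition in mind: with a double-zeta basis, partners that sit close use each other's basis functions, so the complex and the saddle point both come out a few kcal/mol too low relative to the separated molecules.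

Where does the step lead? The path has a reaction energy that comes to -64.1 kcal/mol between the minima at the two ends of the path, in electronic energy at B3LYP-D3(BJ)/def2-SVP in the gas phase. The step has a reaction energy that comes to -72.9 kcal/mol between the minima at the two ends of the path, in electronic energy at ωB97M-V/def2-TZVP//B3LYP-D3(BJ)/def2-SVP in the gas phase.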